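Both ends of this step share one drawing, with every group staying on its own atom: `c1c(cc(OC)c2c(O)[cH:10][c:9]([c:5]([OH:8])[c:7]12)-[c:3]1[c:12](c2c(ccc(c2c[c:2]1[CH3:4])O)O)[O:6]C)C`

No bond forms or breaks: this is a turn around the bond between two aromatic rings, by way of the flat form. The moving part is C9-C3, the link between two ring systems, each a pair of fused benzene rings. OrbMol v2 (a neural network potential) provided the energies and coordinates. Of the four atoms beside the axis, C2 bears a methyl group, C12 bears a methoxy group, C5 bears a hydroxy group and C10 bears a hydrogen. In the flat form C5 lines up with C12, and C10 with C2. A second flat form, C5 beside C2, was left out.

The forecaster saw all but one of the flanking positions occupied and took the start for a crowded biaryl, its rings standing near perpendicular, perhaps tilted a little by H8 reaching toward O6. For the flat form it rated the methyl on C2 against the hydrogen on C10 as a moderate clash, one that splaying and methyl rotation could relieve. The harder contact, it reasoned, lay between O8 and O6, both buttressed: the neighbouring peri hydroxy group stopped O6 from bending away, and the ring junction at C7 with its peri hydrogen hemmed in O8. It pictured the methoxy methyl swinging out of the plane and H8 turning toward O6, with a hydrogen bond softening the oxygen repulsion. It also expected the rings to bend and C9-C3 to stretch. The hydrogen bond and the small size of oxygen, it judged, kept this path below that of a biaryl with every flanking position filled, while the buttressing kept the barrier substantial.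

Now for the calculation. The potential was trained to match ωB97M-V in def2-TZVPD. How level do the rings get at the top of the path? At the transition state the angle between the two ring planes comes to 4°; it is about 70° before the turn and about 60° after the turn. The forecast of 78° for the twist at the start was about 8° too wide. The torsion angle C5-C9-C3-C2 measures -176° in the transition structure. How much does the link between the rings give along the way? C9-C3 passes from 1.49 Å before the turn to 1.51 Å at the saddle point and to 1.49 Å after the turn. Gas-phase electronic energy is meant, counted from the starting minimum. The path runs through a saddle point 24.7 kcal/mol above the start. The barrier comes from a single starting conformer. The guess of 24.0 kcal/mol for the barrier lay 0.7 kcal/mol too low. The end minus the start comes to 0.2 kcal/mol, and the two count as level.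

Next, the tight spots. Where C5 passes C12, the nearest approach is H8···O6 at 1.57 Å. What does the hydroxy hydrogen do along the way? The contact H8···O6 moves from 3.7 Å before the turn to 1.6 Å at the transition state and to 2.0 Å after the turn. A turn about C5-O8 comes with the motion. One last contact goes in these notes. On the edge where C10 faces C2, the closest contact at the saddle point is H10···H4 at 1.85 Å.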